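`C/[N+:5]([CH2-:8])=[CH:9]\C#N.C[C:2]#[C:1]C#N`

Student: When a paper quotes a barrier for this cycloaddition, how far does that number depend on the level it was evaluated at?

Tutor: Begin with the bonds. C9-C1 forms and C8-C2 forms, and these two new bonds join `C/[N+:5]([CH2-:8])=[CH:9]\C#N` to `C[C:2]#[C:1]C#N`. In the ylide, N5 carries a methyl group and the positive formal charge; on one side of it stands the methylene carbon C8 with the negative formal charge, on the other side C9, which bears a cyano group. In the alkyne, C1 bears a cyano group and C2 a methyl group. The triple bond C1-C2 drops to a double bond as drawn, and the double bond N5-C9 drops to a single bond. The outcome is `C[N:5]1[CH2:8][C:2](C)=[C:1](C#N)[C@H:9]1C#N`, a five-membered ring in which the two cyano-bearing carbons are neighbours.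

Now the convention, which has to be fixed ahead of any energy: the level is B3LYP-D3(BJ)/def2-SVP in the gas phase and the energies are given in electronic energy, unless something else is named; a barrier is counted from the separated molecules. The saddle point and the minima on both sides were optimised there, and every other level named below is a single point on those geometries.

Two questions are open. How high is the barrier at the geometry's own level and at each of the others? And by how much does each of them differ from the geometry's own?

For the first question, the barrier in electronic energy above the separated molecules in the gas phase, always with the saddle point and the minima on both sides as optimised at B3LYP-D3(BJ)/def2-SVP, comes to 0.1 kcal/mol at B3LYP-D3(BJ)/def2-SVP, 2.0 kcal/mol at M06-2X/6-311+G(d,p), 1.0 kcal/mol at M06-2X/6-31G(d), 3.6 kcal/mol at M06-2X/def2-TZVP and 2.2 kcal/mol at ωB97X-D/def2-SVP.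

The reaction energies deserve a paragraph of their own. With the geometry's own level the cycloaddition has a reaction energy of -69.8 kcal/mol in electronic energy between the separate, relaxed molecules of the two sides at B3LYP-D3(BJ)/def2-SVP in the gas phase. Next comes a reaction energy of -73.3 kcal/mol in electronic energy between the separate, relaxed molecules of the two sides at M06-2X/6-311+G(d,p)//B3LYP-D3(BJ)/def2-SVP in the gas phase. Then there is a reaction energy of -77.7 kcal/mol in electronic energy between the separate, relaxed molecules of the two sides at M06-2X/6-31G(d)//B3LYP-D3(BJ)/def2-SVP in the gas phase. The fourth entry is a reaction energy of -70.7 kcal/mol in electronic energy between the separate, relaxed molecules of the two sides at M06-2X/def2-TZVP//B3LYP-D3(BJ)/def2-SVP in the gas phase. The series closes with a reaction energy of -80.3 kcal/mol in electronic energy between the separate, relaxed molecules of the two sides at ωB97X-D/def2-SVP//B3LYP-D3(BJ)/def2-SVP in the gas phase.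

Now the second question, with the levels in the same order. Set against B3LYP-D3(BJ)/def2-SVP, M06-2X/6-311+G(d,p)//B3LYP-D3(BJ)/def2-SVP raises the barrier, counted from the separated molecules, by 2.0 kcal/mol, both in electronic energy in the gas phase. Set against B3LYP-D3(BJ)/def2-SVP, M06-2X/6-31G(d)//B3LYP-D3(BJ)/def2-SVP moves the barrier, counted from the separated molecules, by 0.9 kcal/mol, which counts as about the same, both in electronic energy in the gas phase. Set against B3LYP-D3(BJ)/def2-SVP, M06-2X/def2-TZVP//B3LYP-D3(BJ)/def2-SVP raises the barrier, counted from the separated molecules, by 3.6 kcal/mol, both in electronic energy in the gas phase. Set against B3LYP-D3(BJ)/def2-SVP, ωB97X-D/def2-SVP//B3LYP-D3(BJ)/def2-SVP raises the barrier, counted from the separated molecules, by 2.1 kcal/mol, both in electronic energy in the gas phase.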